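The cyanomethyl member is `C[N+:9](=[CH2:7])[CH2-:8].N#CC[C:3]#[CH:6]>>C[N:9]1[CH2:7][CH:6]=[C:3](CC#N)[CH2:8]1`, and the 2-fluorophenyl member is `C[N+:9](=[CH2:7])[CH2-:8].Fc1ccccc1[C:3]#[CH:6]>>C[N:9]1[CH2:7][CH:6]=[C:3](c2ccccc2F)[CH2:8]1`. Taken from left to right as drawn, the one reaction is a 1,3-dipolar cycloaddition of an azomethine ylide to an alkyne and so is the other.

Both members have the same azomethine ylide on the left-hand side: N9 carries a methyl group and a positive charge and is doubly bonded to C7 and singly bonded to C8, the carbon with the negative charge. Its partner in each case is a terminal alkyne, with C6 as the end bearing hydrogen and C3 as the substituted carbon of the triple bond. The right-hand side of each member is one neutral molecule, with a five-membered ring of N9, C7, C6, C3 and C8. That ring holds two bonds absent from the left-hand side: C7-C6 and C8-C3. C7-N9 drops to a single bond, C6-C3 is a triple bond on the left-hand side and a double bond on the right-hand side, and both formal charges are gone. The one group that is changed sits on C3. In the cyanomethyl member it is a methylene carbon bearing a cyano group; in the 2-fluorophenyl member it is a benzene ring joined through one ring carbon, with fluorine on the neighbouring ring carbon. On both sides of each member this group is attached directly to C3, an atom whose bonds change: to an alkyne carbon on the left-hand side and to a double-bonded ring carbon on the right-hand side.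

One definition serves both members: right-hand side less left-hand side, taken between the separate, relaxed molecules of the two sides; the four numbers rest on the structures optimised in the gas phase; lower means more negative or less positive, and a lower member is named only where the two differ by more than 1.0 kcal/mol; what is compared throughout is the electronic reaction energy at B3LYP-D3(BJ)/def2-SVP. The cyanomethyl member has a reaction energy of -89.4 kcal/mol in the gas phase, the 2-fluorophenyl member one of -87.3 kcal/mol: a difference of 2.1 kcal/mol, and the cyanomethyl member lies lower. For the reaction energy in a conductor-like polarizable continuum model of toluene the calculation returns -87.4 kcal/mol for the cyanomethyl member and -85.3 kcal/mol for the 2-fluorophenyl member, so that the cyanomethyl member lies 2.1 kcal/mol lower. Run the 2-fluorophenyl member's reaction forwards and the cyanomethyl member's backwards, on paper: the energy of that exchange is the 2-fluorophenyl member's reaction energy less the cyanomethyl member's. From the gas phase to the conductor-like model of toluene, +2.0 kcal/mol is the shift of the cyanomethyl member's reaction energy and +2.0 kcal/mol that of the 2-fluorophenyl member's: the difference stays at +2.1 kcal/mol, the same to the tenth. The count for this class covers 545 pairs built from 374 reactions: a reaction energy shifts by 2.3 kcal/mol in the median, a difference by 0.4 kcal/mol (sizes only); eight in ten differences change by 0.8 kcal/mol at most; ranking is possible in the gas phase for 468 pairs: in the conductor-like model of toluene the ranking comes out the same in 462, opposite in none, too close to call in 6; this pair was itself counted. In the case of one more pair from this class, carry the difference in the gas phase over unchanged; eight times out of ten the difference in the conductor-like model of toluene lies within 0.8 kcal/mol of that; of the 468 ranked pairs the ranking survives in 462; for a single reaction energy the median shift is 2.3 kcal/mol, two times the difference's 0.4 kcal/mol or more; the counts compare one setting with the other and give no verdict on the continuum model. In this pair the difference is the same to the tenth at both settings, within the rule's 0.8 kcal/mol; in the gas phase as in the conductor-like model of toluene, the lower reaction energy belongs to the cyanomethyl member.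

How often such an estimate holds was counted on some computed cases of the class; for further cases it may hold less often.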